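On seeing `[H]/N=C/[CH2:1][CH2:5][O:3][C-:2]=[NH2+]`, the forecaster thought of a cyclic fragmentation resembling a syn elimination. In the drawn structures, H1 sits on C1, C1 is joined to C5, C5 to O3, and O3 to the carbon C2 that carries the formal negative charge next to the positively charged nitrogen. These atoms can close a ring of five. Within that ring C2-H1 forms, H1-C1 breaks and O3-C5 breaks, and the fragments are `[H]/N=C/C=C` and `NC=O`.

The forecaster reasoned that C2 would act as the internal base of the elimination. It reasoned further that this carbon should be a strong acceptor for the migrating hydrogen. The forecaster argued that the imine group on C1 should help, since the new double bond would be conjugated with it. Both products were expected to be much more stable than the starting species, so the step should release a good deal of energy. From the strength of the acceptor and this driving force the forecaster concluded that the transition state would be early, and that the barrier should lie below that of ordinary eliminations through five-membered arrays. The forecaster pictured the hydrogen transfer as the principal motion, with H1 expected to lie between the two carbons and closer to C1. The carbon-oxygen bond was expected to have stretched only partway.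

The geometry of the saddle point comes before any energy. The calculation gives a single imaginary frequency of 1118i cm-1, and in that mode H1-C1 makes up 53% of the stretching of the three forming and breaking bonds in the imaginary mode, while C2-H1 makes up 46% of the stretching of the three forming and breaking bonds in the imaginary mode. For the new bond to hydrogen the calculation gives C2-H1 measuring 1.49 Å at the transition state, against C2-H1 measuring 1.12 Å at the product end of the path. On this distance, the blind forecast of 1.38 Å for C2-H1 at the transition state is 0.11 Å shorter than the calculated value and counts as a hit. The bond being given up by C1 is found with H1-C1 measuring 1.11 Å at the reactant end of the path and then H1-C1 measuring 1.34 Å at the transition state. The carbon-oxygen bond of the ring starts with O3-C5 measuring 1.43 Å at the reactant end of the path, and the calculation gives O3-C5 measuring 1.74 Å at the transition state. On this distance, the forecast of 1.90 Å for O3-C5 is 0.16 Å longer than the calculated value.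

How far each bond has come is a question of bond orders; bond orders are Wiberg bond orders in the IAO basis and charges are IAO charges, at B3LYP-D3(BJ)/def2-SVP. By this count C2-H1 has made 46% of its change in bond order at the transition state and H1-C1 has made 49% of its change in bond order. For the third bond, O3-C5 has made 36% of its change in bond order. Over the set, the three forming and breaking bonds have made 44% of their change in bond order on average. On the position of the saddle point along the path, the blind forecast that the transition state would be early does not hold: the transition state is central.

The energies remain. Throughout, energies are given in electronic energy at ωB97M-V/def2-TZVP//B3LYP-D3(BJ)/def2-SVP in the gas phase, unless something else is named, and a barrier is counted from the minimum at the reactant end of the path. The calculation gives a reaction energy in electronic energy between the minima at the two ends of the path at ωB97M-V/def2-TZVP//B3LYP-D3(BJ)/def2-SVP in the gas phase that comes to -23.5 kcal/mol. The question that is left is how high the saddle point stands. One calculation gives a 21.1 kcal/mol barrier in electronic energy above the minimum at the reactant end of the path at B3LYP-D3(BJ)/def2-SVP in the gas phase. Another calculation gives a 27.5 kcal/mol barrier in electronic energy above the minimum at the reactant end of the path at M06-2X/def2-TZVP//B3LYP-D3(BJ)/def2-SVP in the gas phase. Finally the calculation gives a 27.0 kcal/mol barrier in electronic energy above the minimum at the reactant end of the path at ωB97M-V/def2-TZVP//B3LYP-D3(BJ)/def2-SVP in the gas phase. On the barrier, the blind forecast of 17.0 kcal/mol for the barrier in electronic energy above the minimum at the reactant end of the path at ωB97M-V/def2-TZVP//B3LYP-D3(BJ)/def2-SVP in the gas phase lies 10.0 kcal/mol under the calculated value.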